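`C[CH2:8][OH:9].CC(C)(F)[CH:1]=[O:5]>>C[CH:8]=[O:9].CC(C)(F)[CH2:1][OH:5]`

`C[CH2:8][OH:9].COC(C)(C)[CH:1]=[O:5]>>C[CH:8]=[O:9].COC(C)(C)[CH2:1][OH:5]`

The pair shown is made of two reactions of a single class: each time, from left to right as drawn, an uncatalysed transfer of two hydrogens from an alcohol to a carbonyl group.

What stays the same in both reactions is the alcohol `C[CH2:8][OH:9]` on the left-hand side and the aldehyde `C[CH:8]=[O:9]` on the right-hand side. Beside that alcohol, the left-hand side of the fluoro member holds the aldehyde `CC(C)(F)[CH:1]=[O:5]`, and the left-hand side of the methoxy member holds the aldehyde `COC(C)(C)[CH:1]=[O:5]`. On the right-hand side, the fluoro member has the alcohol `CC(C)(F)[CH2:1][OH:5]` in its place, and the methoxy member has the alcohol `COC(C)(C)[CH2:1][OH:5]`. In both members, C1 is the aldehyde carbon of the left-hand side and O5 is its oxygen, while C8 is the carbon of the starting alcohol that bears the oxygen O9. The right-hand side of both has H8-C1 and H9-O5, two bonds absent from the left-hand side, and H8-C8 and O9-H9 are gone. C8-O9 rises to a double bond, and C1-O5 drops to a single bond. The one group that is changed is the fluorine atom of the fluoro member, which is a methoxy group in the methoxy member. On each side it is bonded to the carbon next to C1: it stands next to an atom whose bonds change, and on none of them. From C8 and O9 it is apart, in the other molecule.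

For both members the reaction energy is taken between the separate, relaxed molecules of the two sides, right-hand side less left-hand side; the structures of reactants and products were optimised once, at B3LYP-D3(BJ)/def2-SVP, and both levels use them; gas phase and electronic energy are common to the four reaction energies; lower means further towards the negative; at 1.0 kcal/mol or less apart, two reaction energies are too close to call. The reaction energies at B3LYP-D3(BJ)/def2-SVP are -5.1 kcal/mol (the fluoro member) and -4.2 kcal/mol (the methoxy member); the two differ by 0.9 kcal/mol: too close to call. At ωB97M-V/def2-TZVP, -4.7 kcal/mol is computed as the reaction energy of the fluoro member, -3.4 kcal/mol as that of the methoxy member; the two differ by 1.3 kcal/mol, with the fluoro member the lower. Run the methoxy member's reaction forwards and the fluoro member's backwards, on paper: the energy of that exchange is the methoxy member's reaction energy less the fluoro member's. The fluoro member's reaction energy shifts by +0.4 kcal/mol between B3LYP-D3(BJ)/def2-SVP and ωB97M-V/def2-TZVP; the methoxy member's shifts by +0.8 kcal/mol; the difference between the two changes by 0.4 kcal/mol, from +0.9 kcal/mol to +1.3 kcal/mol. From 225 reactions of this class 249 pairs were formed and counted: this change of level shifts a reaction energy by 0.6 kcal/mol and the difference within a pair by 0.5 kcal/mol, median sizes; in eight pairs out of ten the difference changes by at most 1.2 kcal/mol; a lower member is named at B3LYP-D3(BJ)/def2-SVP in 157 pairs; at ωB97M-V/def2-TZVP that member stays lower in 139, gives way in none, and the call is too close in 18; the pairs counted for the class include this pair. Given a further pair from this class, no correction is applied: the difference at B3LYP-D3(BJ)/def2-SVP is taken over at ωB97M-V/def2-TZVP, and eight times out of ten that misses by 1.2 kcal/mol or less; the ranking is kept in 139 of 157 ranked pairs; single reaction energies are shifted more, but less than twice as much: 0.6 kcal/mol against 0.5 kcal/mol in the median; the counts compare one setting with the other and give no verdict on either level. Held against that rule, this pair's difference changes by 0.4 kcal/mol, within the rule's 1.2 kcal/mol; and a ranking is possible at ωB97M-V/def2-TZVP (the fluoro member lower) but not at B3LYP-D3(BJ)/def2-SVP.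

How often such an estimate holds was counted on some computed cases of the class; for further cases it may hold less often.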